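`O=C1CC[N+:8](=[CH2:7])[N-:2]1.C[C:4]#[C:6]c1ccc(F)cc1`

Good morning, everyone, and keep your pencils on the labels today. Start with the cyclic reactant. N8 carries a positive charge and is double-bonded to C7, a bare methylene end. N2, its neighbour in the ring, carries the negative charge, and a carbonyl carbon sits right next to N2. That ring has five atoms. Now the alkyne. C4 and C6 are joined by a triple bond; C4 bears a methyl group, and C6 bears a phenyl ring with fluorine opposite the point of attachment.

Here is the whole step as drawn: `O=C1CC[N+:8](=[CH2:7])[N-:2]1.C[C:4]#[C:6]c1ccc(F)cc1>>C[C:4]1=[C:6](c2ccc(F)cc2)[CH2:7][N:8]2CCC(=O)[N:2]21`.

As drawn, from left to right, this step is a 1,3-dipolar cycloaddition of an azomethine imine to an alkyne.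

What has to change? Read the two sides against each other. C7-C6 forms, and N2-C4 forms, so two bonds form. C7-N8 drops to a single bond. C6-C4 drops to a double bond. On the right, C4 keeps its methyl group and C6 keeps its fluorine-bearing ring, while C7 is now a methylene group between C6 and N8. The product as drawn has two five-membered rings that share a nitrogen-nitrogen bond.

The drawing leaves open where the transition state lies, how high it stands, and how far the forming bonds have come there. For those answers you walk the path, from the reactant end to the product end. You need the conventions for that walk. The setting, unless another is named: electronic energy, B3LYP-D3(BJ)/def2-SVP, the gas phase, with a barrier measured from the complex of the two partners. Also, the bond orders are of Wiberg's kind, in the IAO basis.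

Look at the pair C7 and C6, then at the pair N2 and C4: at 3% of the stretch of the path in which the bonds change, the electronic energy at B3LYP-D3(BJ)/def2-SVP in the gas phase is 11.3 kcal/mol above the complex of the two partners, with C7-C6 at 2.66 Å (bond order 0.06), N2-C4 at 2.62 Å (0.06).

Where on the stretch does the transition state lie? 37% of the stretch of the path in which the bonds change lies before the transition state.

How high does it stand? It comes out at a barrier of 17.8 kcal/mol above the complex of the two partners, in electronic energy at B3LYP-D3(BJ)/def2-SVP in the gas phase, beside a barrier of 20.2 kcal/mol above the complex of the two partners, in electronic energy at ωB97M-V/def2-TZVP//B3LYP-D3(BJ)/def2-SVP in the gas phase.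

How far have the two forming bonds come at that saddle point? The two forming bonds have made 29% of their change in bond order at the transition state, on average: by that measure (under 40% early, over 60% late) it is early; where it lies on the way, in per cent of the stretch, is another measure.

The path has a single stage.

Keep your eye on C7-C6 and N2-C4: at 75% of the stretch of the path in which the bonds change, the electronic energy at B3LYP-D3(BJ)/def2-SVP in the gas phase is 5.9 kcal/mol below the complex of the two partners, with C7-C6 at 1.62 Å (bond order 0.89), N2-C4 at 1.86 Å (0.71).

The point at 75% of that stretch is not the path's end: its energy stands 42.1 kcal/mol above the minimum at the product end of the path. The calculation finds a -48.0 kcal/mol reaction energy between the minima at the two ends of the path, in electronic energy at B3LYP-D3(BJ)/def2-SVP in the gas phase.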